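Question: what numbers can rightly be called the barrier of the cycloaddition `CC[C:8](C)=[N+:7]=[N-:9].CO[C:2]#[C:3]C>>CC[C@:8]1(C)[N:7]=[N:9][C:2](OC)=[C:3]1C`, and how do they relate to each other?

Answer. Start from the structures as drawn. In `CC[C:8](C)=[N+:7]=[N-:9]` the carbon C8 carries an ethyl group and a methyl group and is joined to N7, which bears the formal positive charge; the terminal N9 bears the formal negative charge. In `CO[C:2]#[C:3]C` the alkyne carbon C2 carries a methoxy group and C3 carries a methyl group. The product `CC[C@:8]1(C)[N:7]=[N:9][C:2](OC)=[C:3]1C` is a ring of five atoms. C8-C3 forms and N9-C2 forms. C8-N7 drops to a single bond, and the triple bond C3-C2 becomes a double bond. At the transition state the reacting atoms form a ring of five atoms.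

There is one saddle point. How high does it stand, and how does that height depend on the kind of energy that is quoted? A convention comes before any value: barriers are counted from the complex of the two partners; unless something else is named they are given in electronic energy, in the gas phase, at ωB97M-V/def2-TZVP//B3LYP-D3(BJ)/def2-SVP.

On the bare potential surface the calculation finds an 18.8 kcal/mol barrier in electronic energy above the complex of the two partners at ωB97M-V/def2-TZVP//B3LYP-D3(BJ)/def2-SVP in the gas phase. What does the vibrational ground state do to it? Here going from electronic energy to electronic energy with zero-point energy at B3LYP-D3(BJ)/def2-SVP in the gas phase moves the barrier, counted from the complex of the two partners, by 0.3 kcal/mol, which counts as about the same. The corresponding value is a 19.1 kcal/mol barrier in electronic energy with zero-point energy above the complex of the two partners at ωB97M-V/def2-TZVP//B3LYP-D3(BJ)/def2-SVP in the gas phase. Next come the thermal terms: going from electronic energy to enthalpy at B3LYP-D3(BJ)/def2-SVP in the gas phase moves the barrier, counted from the complex of the two partners, by 0.9 kcal/mol, which counts as about the same. The computed result is a 17.9 kcal/mol barrier in enthalpy above the complex of the two partners at ωB97M-V/def2-TZVP//B3LYP-D3(BJ)/def2-SVP in the gas phase.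

Then the free energy, with all vibrations taken as harmonic: going from electronic energy to free energy (harmonic, 1 atm) at B3LYP-D3(BJ)/def2-SVP in the gas phase raises the barrier, counted from the complex of the two partners, by 3.9 kcal/mol. This step arrives at a 22.7 kcal/mol barrier in free energy (harmonic, 1 atm) above the complex of the two partners at ωB97M-V/def2-TZVP//B3LYP-D3(BJ)/def2-SVP in the gas phase. How does the treatment of the low modes enter? With that treatment, going from electronic energy to free energy (low modes after Grimme, 1 atm) at B3LYP-D3(BJ)/def2-SVP in the gas phase raises the barrier, counted from the complex of the two partners, by 2.4 kcal/mol. The saddle point then shows a 21.2 kcal/mol barrier in free energy (low modes after Grimme, 1 atm) above the complex of the two partners at ωB97M-V/def2-TZVP//B3LYP-D3(BJ)/def2-SVP in the gas phase.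

What remains is the standard state. For a dissolved species the standard state of a free energy is a concentration of one mole per litre, whereas for a gas it is a pressure of one atmosphere. For the harmonic variant the calculation yields a 22.7 kcal/mol barrier in free energy (harmonic, 1 M) above the complex of the two partners at ωB97M-V/def2-TZVP//B3LYP-D3(BJ)/def2-SVP in the gas phase. With both choices made, the value to quote is a 21.2 kcal/mol barrier in free energy (low modes after Grimme, 1 M) above the complex of the two partners at ωB97M-V/def2-TZVP//B3LYP-D3(BJ)/def2-SVP in the gas phase.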